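A: Start with the neighbours of each moving bond, ring by ring. Here is `[cH:4]1[c:6](-[n:5]2[c:3](-[c:7]3ccc(Cl)cc3)c(c([n:2]2)-c2oc(C(C)(C)C)nn2)C(C)C)[c:1](cc(Cl)c1)Cl`, molecule A, a pyrazole whose N5 holds a dichlorophenyl ring through C6. Around N5-C6 of molecule A, N2 is bare, C3 bears an aryl ring, C4 bears a hydrogen and C1 bears a chlorine. That ring at C6 has a second chlorine on the carbon opposite C6, and the ring at C7 ends in a chlorine of its own. The remaining pyrazole carbons hold an isopropyl group and an oxadiazole capped by a tert-butyl group.

B: Now `c1(O)c[c:11](ccc1O)-[c:15]1[n:14]([n:16]c(-c2ccc(C(N)=O)cc2)c1)-[c:10]1[c:17](ccc[cH:9]1)[OH:12]`, molecule B, also a pyrazole, with a phenol ring on N14. Around N14-C10 of molecule B, N16 is bare, C15 bears an aryl ring, C9 bears a hydrogen and C17 bears a hydroxy group. The ring that begins at C11 is a catechol, with its hydroxy groups on adjacent carbons. The carbon bonded to N16 holds a phenyl ring ending in a primary amide.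

A: Last comes `Clc1cc[c:24](O)[c:26](-[n:18]2[c:25](nn[c:19]2[NH2:20])-[c:23]2ccc(C(F)(F)F)cc2)[cH:22]1`, molecule C, a triazole with N18 bonded to C26 of a chlorophenol ring. Next to the axis of molecule C, C25 bears an aryl ring, C19 bears an amino group, C22 bears a hydrogen and C24 bears a hydroxy group. The chlorine sits on the carbon next to C22, and the ring that begins at C23 ends in a trifluoromethyl group. The ring nitrogens between C19 and C25 are bare.

B: In each the step is a rotation about the bond between two aromatic rings, by way of the flat form. How do the barriers rank?

A: We can walk through each turn first, then read the energies. The neural network potential OrbMol v2 provided both energies and geometries.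

B: Which atoms meet in molecule A?

A: In the flat form of molecule A C3 lines up with C4, and N2 with C1. The angle between the two ring planes of molecule A reads 0° at the transition state, against about 70° before the turn and about 70° after the turn.

B: On the edge where C3 of molecule A faces C4, the closest contact at the saddle point is C7···H4 at 2.20 Å. The group joined through C3-C7 of molecule A turns as well.

A: Molecule B comes next, its phenol ring swinging past the pyrazole. At the transition state C15 of molecule B faces C9 and N16 faces C17. The twist about N14-C10 of molecule B moves from about 45° through 1° at the saddle to about 45°.

B: Where C15 of molecule B passes C9, C11···H9 closes to 2.27 Å in the transition state. C15-C11 of molecule B turns as well on the way. A turn about C17-O12 of molecule B comes with the motion.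

A: Molecule C carries its chlorophenol ring past the triazole. At the transition state C19 of molecule C faces C22 and C25 faces C24. At the transition state the twist about N18-C26 of molecule C comes to 9°; it is about 65° before the turn and about 70° after the turn.

B: Where C19 of molecule C passes C22, the nearest approach is H20···H22 at 2.03 Å. The group joined through C25-C23 of molecule C turns as well.

A: The potential was fitted to ωB97M-V in def2-TZVPD.

B: Take the energies now, molecule by molecule.

A: Barriers start from the starting minimum, as gas-phase electronic energy. The computation yields a climb of 11.0 kcal/mol to the saddle point for molecule A and a climb of 4.1 kcal/mol to the saddle point for molecule B. It also gives a 21.2 kcal/mol barrier for molecule C. One starting conformer of each molecule was followed.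

B: The end minus the start of molecule A comes to 0.0 kcal/mol, and the two count as level. Each molecule has a single computed saddle point here, and others may exist. The end minus the start of molecule B comes to 0.1 kcal/mol, and the two count as level.

A: Ranked by rising barrier: molecule B, molecule A, molecule C. End minus start of molecule C comes to 0.5 kcal/mol, and the two count as level. These molecules differ in more than the groups next to the axis.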